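`c1ccc([N+:5](=[CH2:4])[O-:1])cc1.C[CH:2]=[CH2:8]>>C[C@@H:2]1[O:1][N:5](c2ccccc2)[CH2:4][CH2:8]1`

`COC(=O)C[N+:5](=[CH2:4])[O-:1].C[CH:2]=[CH2:8]>>COC(=O)C[N:5]1[CH2:4][CH2:8][C@@H:2](C)[O:1]1`

The pair shown is made of two reactions of a single class: each time, from left to right as drawn, a 1,3-dipolar cycloaddition of a nitrone to an alkene.

Same in both, the phenyl member and the (methoxycarbonyl)methyl member: the left-hand side pairs a nitrone with one alkene, whose C8-C2 double bond has a methyl on C2 and a methylene end at C8. In the nitrone, the methylene carbon C4 is double-bonded to N5, N5 carries the formal plus charge and O1 the formal minus charge. The right-hand side is a single neutral molecule built on a ring of five atoms, running O1, N5, C4, C8, C2. Two bonds form: C4-C8 and O1-C2. C4-N5 drops to a single bond, C8-C2 drops to a single bond, and the formal charges on N5 and O1 are gone.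

The one group that changes is the group on N5. In the phenyl member, a ring carbon of the phenyl group is bonded straight to N5. In the (methoxycarbonyl)methyl member, a methylene is bonded to N5, and the ester group hangs on that methylene, one atom away from N5. On the left-hand side of each reaction the group sits on the charged nitrogen; on the right-hand side it sits on the ring nitrogen, bonded to O1 and C4. Either way, it stands on an atom whose bonds change.

Right-hand side less left-hand side, taken between the separate, relaxed molecules of the two sides: that is either member's reaction energy; the four reaction energies are electronic energies, computed at B3LYP-D3(BJ)/def2-SVP; reactants and products keep their gas-phase structures, and the solvent model is applied to these in a single-point calculation; reaction energies are ranked with their signs, the more negative being the lower, and not ranked at 1.0 kcal/mol or less apart.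

Taken in the gas phase, the reaction energy is -38.3 kcal/mol in the phenyl member's case and -35.0 kcal/mol in the (methoxycarbonyl)methyl member's; the difference comes to 3.3 kcal/mol, and the lower value belongs to the phenyl member.

The phenyl member has a reaction energy of -36.9 kcal/mol in a conductor-like polarizable continuum model of toluene, the (methoxycarbonyl)methyl member one of -32.9 kcal/mol; the difference comes to 4.0 kcal/mol, and the lower value belongs to the phenyl member.

On paper, the (methoxycarbonyl)methyl member's reaction forwards and the phenyl member's backwards add up to an exchange, whose energy is the (methoxycarbonyl)methyl member's reaction energy less the phenyl member's.

Between the gas phase and the conductor-like model of toluene the shifts in reaction energy are +1.4 kcal/mol for the phenyl member, +2.1 kcal/mol for the (methoxycarbonyl)methyl member; the difference was +3.3 kcal/mol and becomes +4.0 kcal/mol: a change of 0.7 kcal/mol.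

For this class the count runs over 542 pairs, which draw on 654 reactions: this change of medium shifts a reaction energy by 2.2 kcal/mol and the difference within a pair by 0.4 kcal/mol, median sizes; in eight pairs out of ten the difference changes by at most 0.8 kcal/mol; a lower member is named in the gas phase in 389 pairs; in the conductor-like model of toluene that member stays lower in 359, gives way in none, and the call is too close in 30; this pair was itself counted for the class.

Given a further pair from this class, estimate the difference in the conductor-like model of toluene by the one in the gas phase; eight times out of ten the two lie within 0.8 kcal/mol; in 359 of the 389 ranked pairs the lower member stays the same; a difference changes by 0.4 kcal/mol in the median, a reaction energy on its own shifts by 2.2 kcal/mol: at least twice as much; the accuracy of the continuum model is not what these counts test.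

Held against that rule, this pair's difference changes by 0.7 kcal/mol, within the rule's 0.8 kcal/mol; the phenyl member stays the lower member, in the gas phase and in the conductor-like model of toluene.

How often such an estimate holds was counted on some computed cases of the class; for further cases it may hold less often.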